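Two new bonds have to be made in `C/[C:8](C(=O)C(F)(F)F)=[S+:2]\[O-:6].FC(F)(F)OC[C:4]#[CH:5]>>C[C@@:8]1(C(=O)C(F)(F)F)[S:2][O:6][CH:5]=[C:4]1COC(F)(F)F`: C8-C4 and O6-C5. Read the left side with me. C8 carries a methyl group and a trifluoroacetyl group and is doubly bonded to S2, which carries O6. In the alkyne, C4 bears the trifluoromethoxymethyl group and C5 bears a hydrogen. C8-S2 drops to a single bond. C4-C5 is drawn triple on the left and double on the right. C8, S2, O6, C5 and C4 end up in a ring of five atoms. The step drawn here, read from left to right, is a 1,3-dipolar cycloaddition of a sulfine (a thiocarbonyl oxide) to an alkyne. This sulfine has two forms, and this step starts from the one with the larger group on carbon across from the oxygen; its barrier and reaction energy count from that form alone.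

So what do you quote as the barrier of this step? From which starting point do you count it, and with which method? Take these questions in turn. Energies are given in electronic energy at ωB97M-V/def2-TZVP//B3LYP-D3(BJ)/def2-SVP in the gas phase and a barrier is counted from the separated molecules, unless something else is named.

How high is the saddle point, then? It stands at a 24.6 kcal/mol barrier above the separated molecules, in electronic energy at ωB97M-V/def2-TZVP//B3LYP-D3(BJ)/def2-SVP in the gas phase. But is that your only possible starting point? Two partners can also be counted from the complex that they form, at the reactant end of the path. With that complex as the starting point, the calculation has a 28.9 kcal/mol barrier above the complex of the two partners, in electronic energy at ωB97M-V/def2-TZVP//B3LYP-D3(BJ)/def2-SVP in the gas phase. How far apart do the two starting points lie for the method that produced the geometries? Counted from the complex of the two partners the barrier in electronic energy at B3LYP-D3(BJ)/def2-SVP in the gas phase is 7.2 kcal/mol higher than counted from the separated molecules. The depth of the complex is no sharp number here: in a double-zeta basis close partners borrow each other's basis functions, and that lowers both the complex and the transition state by a few kcal/mol against the separated molecules.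

Now keep the structures and change the method. Side by side, with the saddle point and the minima on both sides kept as optimised at B3LYP-D3(BJ)/def2-SVP, the barrier in electronic energy above the separated molecules in the gas phase comes to 13.9 kcal/mol at B3LYP-D3(BJ)/def2-SVP, 22.4 kcal/mol at B3LYP-D3(BJ)/def2-TZVP, 13.7 kcal/mol at PBE0-D3(BJ)/def2-SVP and 24.6 kcal/mol at ωB97M-V/def2-TZVP. What are the shifts against the geometry's own method? Take the two in turn: with B3LYP-D3(BJ)/def2-SVP as the reference, B3LYP-D3(BJ)/def2-TZVP//B3LYP-D3(BJ)/def2-SVP gives a barrier, counted from the separated molecules, that is 8.5 kcal/mol higher, in electronic energy in the gas phase. And the second shift? with B3LYP-D3(BJ)/def2-SVP as the reference, PBE0-D3(BJ)/def2-SVP//B3LYP-D3(BJ)/def2-SVP moves the barrier, counted from the separated molecules, by no more than 0.2 kcal/mol, in electronic energy in the gas phase: the two values count as about the same.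

The surrounding medium comes last, and you can read it in pairs. At B3LYP-D3(BJ)/def2-SVP, in electronic energy, a conductor-like polarizable continuum model of acetonitrile in place of the gas phase raises the barrier, counted from the separated molecules, by 2.8 kcal/mol, and at B3LYP-D3(BJ)/def2-SVP, in electronic energy, the SMD (solvation model based on density) continuum model of acetonitrile in place of the gas phase raises the barrier, counted from the separated molecules, by 2.0 kcal/mol. Now the other solvent: at B3LYP-D3(BJ)/def2-SVP, in electronic energy, a conductor-like polarizable continuum model of toluene in place of the gas phase raises the barrier, counted from the separated molecules, by 1.6 kcal/mol, and at B3LYP-D3(BJ)/def2-SVP, in electronic energy, the SMD (solvation model based on density) continuum model of toluene in place of the gas phase raises the barrier, counted from the separated molecules, by 1.5 kcal/mol.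

Where does the step lead? The calculation finds a -49.7 kcal/mol reaction energy between the minima at the two ends of the path, in electronic energy at B3LYP-D3(BJ)/def2-SVP in the gas phase. The step ends with a -42.9 kcal/mol reaction energy between the minima at the two ends of the path, in electronic energy at ωB97M-V/def2-TZVP//B3LYP-D3(BJ)/def2-SVP in the gas phase.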